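Bonds to make in `C[C:9]#[N+:5][CH2-:2].CS[CH:6]=[CH2:7]>>CS[C@@H:6]1[C:9](C)=[N:5][CH2:2][CH2:7]1`: C9-C6 and C2-C7, with none to break. As drawn, from left to right, this step is a 1,3-dipolar cycloaddition of a nitrile ylide to an alkene. In the nitrile ylide `[CH2-:2][N+:5]#[C:9]C` a methyl group sits on C9, a triple bond joins C9 to N5, which carries the formal plus charge, and N5 is bonded to C2, a methylene carbon with the formal minus charge. The alkene `[CH2:7]=[CH:6]SC` is methyl vinyl sulfide: C6 carries one hydrogen and the methylthio group, and C7 is a methylene end. C6-C7 drops to a single bond. The product `CS[C@H:6]1[CH2:7][CH2:2][N:5]=[C:9]1C` is a neutral five-membered ring of C6, C9, N5, C2 and C7, with a carbon-nitrogen double bond between C9 and N5; C9 bears the methyl group, and C6, now a stereocentre, bears the methylthio group and one hydrogen. Both barriers are electronic energies in the gas phase, counted from the separated molecules, on geometries from B3LYP-D3(BJ)/def2-SVP. +2.1 kcal/mol: by so much this step's barrier moves from B3LYP-D3(BJ)/def2-SVP, 4.5 kcal/mol, to B3LYP-D3(BJ)/def2-TZVP, 6.6 kcal/mol. The 105 steps of its class computed alike show +1.8 kcal/mol in the median for that change, eight of ten between +1.4 kcal/mol and +2.2 kcal/mol: this step lies inside that span. What carries over to a next step computed alike is the barrier at B3LYP-D3(BJ)/def2-SVP plus the class's median, with an allowance of 0.4 kcal/mol, as an estimate of the barrier at B3LYP-D3(BJ)/def2-TZVP: eight of ten or more of the counted steps lay inside. For this step the sum of 4.5 kcal/mol and the median is 6.3 kcal/mol; the barrier at B3LYP-D3(BJ)/def2-TZVP is 6.6 kcal/mol, 0.3 kcal/mol away, within the allowance; without the median the distance is 2.1 kcal/mol. This step belongs to the 105 steps counted.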